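The drawn structure is `O=C(O)c1ccc([O:3][C@H:4]2[CH2:2][CH2:6][C@H:1]([N:5]3C(=O)C(=O)N(c4ccc(OC(F)(F)F)cc4)C3=O)[CH2:8][CH2:7]2)cc1`. At one end a carboxylic acid sits on a benzene ring, and the opposite carbon of that ring carries the ether oxygen O3. O3 is bonded to C4 of a saturated six-membered carbon ring, the moving part, whose atoms run C4-C2-C6-C1-C8-C7 and return to C4. Behind both geometries and energies stands OrbMol v2, a neural network potential. Across the ring from C4, C1 bears N5, a nitrogen of a five-membered ring with a carbonyl group on each of its carbons. The second nitrogen of that ring holds another benzene ring, with a trifluoromethoxy group at its far end. What happens here is a cyclohexane ring moving out of its chair. C2, C6, C8 and C7 carry hydrogens alone, while C4 and C1 each carry one substituent and one hydrogen. The drawing fixes the configuration at C4 and C1, yet how do O3 and N5 stand on the chair, axial or equatorial? The chair is the one in which O3 on C4 is equatorial and N5 on C1 is equatorial. Which form does the ring reach on leaving the chair? The two minima are a chair and a boat-like form. Does the depth of puckering change along the way? In the chair the ring's puckering amplitude is 0.58 Å, at the top 0.58 Å, in the boat-like form 0.73 Å. The potential approximates ωB97M-V/def2-TZVPD. How high is the barrier along this path? Barriers count from the first minimum, as gas-phase electronic energy. The path demands a climb of 9.3 kcal/mol to the saddle point. The path was traced from a single starting conformer. The second minimum sits 5.8 kcal/mol above the first, and the boat-like form faces a barrier of 3.5 kcal/mol for the way back. The step ends short of the other chair, which was not calculated.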